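Student: When I quote the barrier of this ring closure, how far does the number depend on the level at which it is evaluated?

Tutor: Let us begin with the structures. The reactant `N/[CH:7]=[C:5](\N)N[CH:1]=[O:4]` is an open chain. C7 carries an amino group and a hydrogen and is drawn with a double bond to C5. C5 carries a second amino group and the nitrogen that links it to C1. C1 is the carbon of a formyl group, drawn with a double bond to O4. In the product `N[C@@H:7]1[O:4][C@H:1]2N[C@:5]21N` two rings share one edge. C5-C1 forms and closes a three-membered ring through the linking nitrogen. C7-O4 forms and closes a four-membered ring made of C7, O4, C1 and C5. C5-C7 drops to a single bond, and C1-O4 drops to a single bond as well. At the saddle point the reacting atoms form a ring of four atoms.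

The saddle point and the minima on both sides were optimised at B3LYP-D3(BJ)/def2-SVP in the gas phase. Every other level is a single point on those geometries. Two things are open. How high is the climb at each level? How far does each level move it against the geometry's own?

A convention comes before any energy: what follows is electronic energy at B3LYP-D3(BJ)/def2-SVP in the gas phase wherever nothing else is named, with each barrier counted from the minimum at the reactant end of the path.

For the climb at the geometry's own level the calculation gives a 76.4 kcal/mol barrier in electronic energy above the minimum at the reactant end of the path at B3LYP-D3(BJ)/def2-SVP in the gas phase. For the first of the single points the calculation gives a 76.8 kcal/mol barrier in electronic energy above the minimum at the reactant end of the path at B3LYP/def2-SVP//B3LYP-D3(BJ)/def2-SVP in the gas phase. The next functional yields a 72.7 kcal/mol barrier in electronic energy above the minimum at the reactant end of the path at M06-2X/def2-TZVP//B3LYP-D3(BJ)/def2-SVP in the gas phase. The last one yields a 71.0 kcal/mol barrier in electronic energy above the minimum at the reactant end of the path at ωB97M-V/def2-TZVP//B3LYP-D3(BJ)/def2-SVP in the gas phase.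

Now the energy between the two ends of the path. The geometry's own level gives a reaction energy of 52.9 kcal/mol in electronic energy between the minima at the two ends of the path at B3LYP-D3(BJ)/def2-SVP in the gas phase. The calculation then gives a reaction energy of 52.7 kcal/mol in electronic energy between the minima at the two ends of the path at B3LYP/def2-SVP//B3LYP-D3(BJ)/def2-SVP in the gas phase. Next comes a reaction energy of 44.1 kcal/mol in electronic energy between the minima at the two ends of the path at M06-2X/def2-TZVP//B3LYP-D3(BJ)/def2-SVP in the gas phase. The final value is a reaction energy of 43.7 kcal/mol in electronic energy between the minima at the two ends of the path at ωB97M-V/def2-TZVP//B3LYP-D3(BJ)/def2-SVP in the gas phase.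

That leaves your question, the shifts of the barrier, in the same order of levels. By the calculation, going from B3LYP-D3(BJ)/def2-SVP to B3LYP/def2-SVP//B3LYP-D3(BJ)/def2-SVP, in electronic energy in the gas phase, moves the barrier, counted from the minimum at the reactant end of the path, by 0.4 kcal/mol, which counts as about the same. By the same count, going from B3LYP-D3(BJ)/def2-SVP to M06-2X/def2-TZVP//B3LYP-D3(BJ)/def2-SVP, in electronic energy in the gas phase, lowers the barrier, counted from the minimum at the reactant end of the path, by 3.8 kcal/mol. And by the calculation, going from B3LYP-D3(BJ)/def2-SVP to ωB97M-V/def2-TZVP//B3LYP-D3(BJ)/def2-SVP, in electronic energy in the gas phase, lowers the barrier, counted from the minimum at the reactant end of the path, by 5.5 kcal/mol.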